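Notes on this step, groups around the reacting atoms first: `[CH2:4]=[CH:9]COc1[c:7]c(c(CCC(=O)C[C@H](O)Cc2ccccc2)cc1C(C)C)C>>O[C@H](Cc1ccccc1)CC(=O)CCc1cc(C(C)C)c2OC[C@@H:9]([CH2:4])[c:7]2c1C`. C7 is the radical carbon of the ring and bears no substituent. One ring neighbour of C7 carries the methyl group; the other carries the allyloxy oxygen. C9 is the inner alkene carbon, tied through a methylene group to that oxygen, and C4 is the terminal methylene of the alkene. The isopropyl group and the long chain with the ketone, the alcohol and the phenyl group sit on other ring carbons.

The change drawn is an attack of an aryl radical on an allyl group that closes a five-membered ring.

So C9-C7 forms, and C4-C9 falls to a single bond. In the product the radical sits on C4, and the new ring holds C7, C9, the methylene carbon, the oxygen and the ring carbon bearing that oxygen.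

Open questions. How far apart are C9 and C7 in the transition state? How much has C4-C9 stretched there, measured against both sides? How large is the barrier, and where does the product lie in energy?

For the ring closure itself, the calculation gives C9-C7 measuring 2.32 Å in the transition structure, against a C9-C7 distance of 1.52 Å in the path's last minimum. The alkene bond comes out with C4-C9 measuring 1.32 Å at the start of the path, then a C4-C9 distance of 1.34 Å in the transition structure, and a C4-C9 distance of 1.48 Å at the path's product end.

Now the energies: gas-phase electronic energy is meant, measured from the minimum at the start of the path. The origin of the energies and geometries is a neural network potential named OrbMol v2. The ring closure faces a 2.7 kcal/mol barrier. The step as a whole has a reaction energy of -34.8 kcal/mol, between the path's two minima. The barrier belongs to one starting conformer. The potential was fitted to ωB97M-V in def2-TZVPD.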